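How far along its path has this beta-lactone come apart when it reaches the saddle point, and how does that compare with others of its kind?

Let us start with what the drawing carries at the labelled atoms of `C[C:7]1(C)[C:6](=O)[O:5][C@@H:4]1c1ccc(C(F)(F)F)cc1>>C[C:7](C)=[C:6]=O.FC(F)(F)c1ccc([CH:4]=[O:5])cc1`. The molecule on the left holds a four-membered ring. Its members, in order around the ring, are C7, C6, O5 and C4. C7 is a quaternary carbon: it carries two methyl groups, and its remaining two bonds go to C6 and C4. C6 is the carbonyl carbon of the lactone, with its carbonyl oxygen outside the ring, and it is joined to the ring oxygen O5. C4 carries one hydrogen and an aryl ring, and it is drawn as a stereocentre. That aryl ring is a benzene ring with a trifluoromethyl group at the position para to C4. On the right of the arrow stand two molecules, a ketene and an aromatic aldehyde. The two methyl groups stay on C7, the aryl ring and the hydrogen stay on C4, and the carbonyl oxygen stays on C6.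

The step drawn here, read from left to right, is a [2+2] cycloreversion of a beta-lactone to a ketene and a carbonyl compound.

Now take the bonds one at a time. The ring opens at two places, on opposite sides of it: C7-C4 breaks, and O5-C6 breaks. That cuts the ring into two fragments, with C7 and C6 in one and C4 and O5 in the other. In the first fragment, C7-C6, a single bond in the lactone, rises to a double bond, and C6 ends up double-bonded both to C7 and to its carbonyl oxygen: that is the ketene. In the second fragment, C4-O5 rises to a double bond, and that is the aldehyde group, in which C4 is a stereocentre no longer. Both pairs that gain bond order were already joined in the ring, so the drawing shows a new bond between no two atoms that were apart. One molecule goes to two. So the two bonds to watch along the path are the breaking ones, C7-C4 and O5-C6.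

Counted from the minimum at the reactant end of the path, the energies are electronic, at B3LYP-D3(BJ)/def2-SVP in the gas phase; how far a bond has come is measured by the share made of its change in Wiberg bond order from end to end of the path. 52.2 kcal/mol is the barrier, +25.5 kcal/mol the reaction energy. The saddle point has C7-C4 at 2.49 Å (bond order 0.22) and O5-C6 at 1.75 Å (bond order 0.45). There the two breaking bonds have come 67% of their way on the mean; in its class, 143 steps computed alike, the median is 62% and eight of ten lie between 55% and 68%: this step lies at the upper edge of that span, within a point of its end. Halved at the median of their reaction energies, +25.4 kcal/mol, these steps show a median of 57% at the saddle points of the less uphill half and of 65% in the other half: in this class the bonds have come less far at the saddle points of the less uphill steps; this step is of the more uphill half. Beside two other classes computed alike, from the most downhill on, each with its median reaction energy and the median of how far the bonds have come at its saddle points: a 1,3-dipolar cycloaddition of an azomethine ylide to an alkyne, 123 steps: -67.2 kcal/mol, 21%; a hetero-Diels-Alder reaction of a heterodiene with an alkene, 165 steps: -29.0 kcal/mol, 35%; this step's class, 143 steps: +25.4 kcal/mol, 62%. In this step's class the bonds have come within 7 points of the class's median in eight of ten or more of the steps: so much to allow for on a next step of the class; less far the less uphill that next step is. On the same geometries the more reliable ωB97M-V/def2-TZVP gives this step a barrier of 60.5 kcal/mol and a reaction energy of +30.1 kcal/mol. At ωB97M-V/def2-TZVP the median reaction energy for this step's class would be about +28 kcal/mol in place of +25.4 kcal/mol.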